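The question asks how high the barrier of the step `C[SiH:8](C)[C@@H:1]1[CH:7]=[CH:6][CH:4]=[C:3]1CC#N>>C[SiH:8](C)[C@H:7]1[CH:1]=[C:3](CC#N)[CH:4]=[CH:6]1` is, and which numbers can stand for it.

The reactant is a five-membered carbon ring. The dimethylsilyl group sits on the saturated ring carbon C1, which also bears one hydrogen. C1 has two ring neighbours: C7, bearing one hydrogen, and C3, bearing the cyanomethyl group. Silicon moves from C1 to C7: Si8-C1 breaks and Si8-C7 forms. C1-C3 and C6-C4 rise to double bonds, while C7-C6 and C4-C3 drop to single bonds. In the product the silyl group stands on C7, and C1 lies between C7 and the cyanomethyl-bearing C3.

As drawn, from left to right, this step is a [1,5]-sigmatropic shift of a silyl group around a cyclopentadiene ring.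

From the structures one would expect silicon to bridge C1 and C7 at the saddle point. The forecaster reasoned that the long and polarizable carbon-silicon bond would let the silyl group migrate readily. The forecaster expected the barrier to stay close to that of the parent silyl shift and to be marginally raised by the withdrawing cyanomethyl group. The forecaster reasoned that silyl and cyanomethyl on neighbouring carbons would get in each other's way. It thought the cyanomethyl arm would prefer a trigonal ring carbon remote from the saturated centre. The step should therefore be downhill.

What follows is electronic energy at ωB97M-V/def2-TZVP on geometries from B3LYP-D3(BJ)/def2-SVP in the gas phase wherever nothing else is named, with each barrier counted from the reactant at its lowest located minimum. The calculation gives a barrier in electronic energy above the reactant at its lowest located minimum at ωB97M-V/def2-TZVP//B3LYP-D3(BJ)/def2-SVP in the gas phase that comes to 12.6 kcal/mol. On the height of the climb, the blind forecast of 15.0 kcal/mol for the barrier in electronic energy above the reactant at its lowest located minimum at ωB97M-V/def2-TZVP//B3LYP-D3(BJ)/def2-SVP in the gas phase was 2.4 kcal/mol too high.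

The minimum at the reactant end of the path is a second starting point. Counted from it, the climb is a barrier in electronic energy above the minimum at the reactant end of the path at ωB97M-V/def2-TZVP//B3LYP-D3(BJ)/def2-SVP in the gas phase that comes to 11.0 kcal/mol.

Now the level of theory. With the saddle point and the minima on both sides kept as optimised at B3LYP-D3(BJ)/def2-SVP, the barrier in electronic energy above the reactant at its lowest located minimum in the gas phase comes to 14.7 kcal/mol at B3LYP-D3(BJ)/def2-SVP, 11.7 kcal/mol at M06-2X/def2-TZVP, 14.9 kcal/mol at ωB97X-D/6-311+G(d,p), 14.1 kcal/mol at ωB97X-D/def2-TZVP and 12.6 kcal/mol at ωB97M-V/def2-TZVP. Set against the geometry's own level, going from B3LYP-D3(BJ)/def2-SVP to M06-2X/def2-TZVP//B3LYP-D3(BJ)/def2-SVP, in electronic energy in the gas phase, lowers the barrier, counted from the reactant at its lowest located minimum, by 2.9 kcal/mol. For the first of the two remaining comparisons, going from B3LYP-D3(BJ)/def2-SVP to ωB97X-D/def2-TZVP//B3LYP-D3(BJ)/def2-SVP, in electronic energy in the gas phase, moves the barrier, counted from the reactant at its lowest located minimum, by 0.6 kcal/mol, which counts as about the same. For the other, going from B3LYP-D3(BJ)/def2-SVP to ωB97X-D/6-311+G(d,p)//B3LYP-D3(BJ)/def2-SVP, in electronic energy in the gas phase, moves the barrier, counted from the reactant at its lowest located minimum, by 0.2 kcal/mol, which counts as about the same.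

Solvent comes last, with acetonitrile in two continuum models: going from the gas phase to a conductor-like polarizable continuum model of acetonitrile at B3LYP-D3(BJ)/def2-SVP, in electronic energy, moves the barrier, counted from the reactant at its lowest located minimum, by 0.5 kcal/mol, which counts as about the same, and going from the gas phase to the SMD (solvation model based on density) continuum model of acetonitrile at B3LYP-D3(BJ)/def2-SVP, in electronic energy, moves the barrier, counted from the reactant at its lowest located minimum, by 0.6 kcal/mol, which counts as about the same. Toluene is treated in the same two ways: going from the gas phase to a conductor-like polarizable continuum model of toluene at B3LYP-D3(BJ)/def2-SVP, in electronic energy, moves the barrier, counted from the reactant at its lowest located minimum, by 0.3 kcal/mol, which counts as about the same, and going from the gas phase to the SMD (solvation model based on density) continuum model of toluene at B3LYP-D3(BJ)/def2-SVP, in electronic energy, moves the barrier, counted from the reactant at its lowest located minimum, by 0.4 kcal/mol, which counts as about the same.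

The step closes with a reaction energy in electronic energy between the minima at the two ends of the path at ωB97M-V/def2-TZVP//B3LYP-D3(BJ)/def2-SVP in the gas phase that comes to -2.1 kcal/mol. Its geometry level gives a reaction energy in electronic energy between the minima at the two ends of the path at B3LYP-D3(BJ)/def2-SVP in the gas phase that comes to -1.0 kcal/mol. A third count yields a reaction energy in electronic energy between the separate, relaxed molecules of the two sides at ωB97M-V/def2-TZVP//B3LYP-D3(BJ)/def2-SVP in the gas phase that comes to -0.4 kcal/mol. The blind forecast of -2.0 kcal/mol for the reaction energy in electronic energy between the separate, relaxed molecules of the two sides at ωB97M-V/def2-TZVP//B3LYP-D3(BJ)/def2-SVP in the gas phase was 1.6 kcal/mol too low, which counts as a hit.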